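Start with the groups on and next to the reacting atoms, and keep the drawing in front of you: `C=CC[N+:6](=[CH2:3])[O-:9].COC[CH:2]=[CH2:4]>>C=CC[N:6]1[CH2:3][C@@H:2](COC)[CH2:4][O:9]1`. The step drawn here, read from left to right, is a 1,3-dipolar cycloaddition of a nitrone to an alkene.

What is the nitrone here? It is `C=CC[N+:6](=[CH2:3])[O-:9]`. Its nitrogen, N6, carries the formal positive charge and has three neighbours: the oxygen O9, which carries the formal negative charge; the carbon C3, joined to N6 by a double bond; and an allyl group. C3 is a methylene end, with two hydrogens on it. The allyl group has a carbon-carbon double bond of its own, and you can see that this one carries no label and stands unchanged in the product.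

And the alkene? It is `COC[CH:2]=[CH2:4]`, an allyl methyl ether. Its double bond joins C2 to C4. C4 is a methylene end, and C2 bears one hydrogen and a methoxymethyl group.

Which bonds change? Two new bonds appear: C3-C2 forms, and O9-C4 forms. So the carbon of the nitrone is joined to the alkene carbon that carries the substituent, and the oxygen of the nitrone to the alkene's methylene end. C3-N6 drops to a single bond, and C2-C4 drops to a single bond.

What do you get? You get `C=CC[N:6]1[CH2:3][C@@H:2](COC)[CH2:4][O:9]1`, with a new five-membered ring running N6, C3, C2, C4, O9. N6 keeps its allyl group and now bears no formal charge, O9 bears none either, and C2 is a stereocentre carrying the methoxymethyl group.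

Electronic energies in the gas phase, barriers from the separated molecules; both levels on geometries from B3LYP-D3(BJ)/def2-SVP. At B3LYP-D3(BJ)/def2-SVP this step's barrier is 6.3 kcal/mol, at B3LYP-D3(BJ)/def2-TZVP 10.9 kcal/mol: a move by +4.6 kcal/mol. Of its class 299 steps are computed alike: for them that move has a median of +5.5 kcal/mol, and eight of ten lie between +4.3 kcal/mol and +6.6 kcal/mol: this step lies inside that span. What to allow for on a next step of this class computed alike: 1.2 kcal/mol around the barrier at B3LYP-D3(BJ)/def2-SVP with the class's median added, as in eight of ten or more of these steps. This step's own sum, 11.8 kcal/mol, misses its barrier at B3LYP-D3(BJ)/def2-TZVP by 0.9 kcal/mol: within the allowance; with nothing added the two barriers lie 4.6 kcal/mol apart; this step is one of the 299 steps counted.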